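Notes to self, starting from the drawing: `C/[N+:9]([O-:5])=[CH:6]/C1CC1.CC/[CH:3]=[CH:7]/C=O>>CC[C@@H:3]1[C@@H:6](C2CC2)[N:9](C)[O:5][C@H:7]1C=O`. C6 carries the cyclopropyl group and N9 the methyl group, with O5 on N9. On the other partner, C3 bears the ethyl group and C7 the formyl group. The step drawn here, read from left to right, is a 1,3-dipolar cycloaddition of a nitrone to an alkene. C6-C3 and O5-C7 are the two new bonds, while C6-N9 and C3-C7 each drop to a single bond. The product is a five-membered ring with its oxygen and nitrogen adjacent. The path here runs through the exo, s-cis transition state.

Before any numbers, the forecaster's thinking. The forecaster reasoned that the bond to C3 should lead and that O5 should then close onto C7. It thought the s-cis formyl group could take up the building negative charge. Exo approach should keep that group clear of the methyl and cyclopropyl groups. It expected a cost from the ethyl group brushing past the cyclopropyl group and from bending both partners out of plane. The forecaster judged the pair moderately activated and would put the barrier somewhat above that of an unsubstituted enal. For the reaction energy, the forecaster reasoned that two pi bonds would be traded for two sigma bonds, one of them a strong carbon-carbon bond. It expected the aldehyde's lost conjugation and some eclipsing in the product ring to give part of that back.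

Convention for these notes: unless the sentence names something else, read every energy as electronic energy at ωB97M-V/def2-TZVP on geometries from B3LYP-D3(BJ)/def2-SVP in the gas phase and every barrier as measured from the separated molecules. The calculation gives a 13.1 kcal/mol barrier in electronic energy above the separated molecules at ωB97M-V/def2-TZVP//B3LYP-D3(BJ)/def2-SVP in the gas phase. The blind forecast of 14.0 kcal/mol for the barrier in electronic energy above the separated molecules at ωB97M-V/def2-TZVP//B3LYP-D3(BJ)/def2-SVP in the gas phase turned out 0.9 kcal/mol too high, which counts as a hit.

Now up the ladder of energy kinds, same zero. Zero-point energy brings a 14.5 kcal/mol barrier in electronic energy with zero-point energy above the separated molecules at ωB97M-V/def2-TZVP//B3LYP-D3(BJ)/def2-SVP in the gas phase. Enthalpy comes to a 13.9 kcal/mol barrier in enthalpy above the separated molecules at ωB97M-V/def2-TZVP//B3LYP-D3(BJ)/def2-SVP in the gas phase. Free energy stands at a 28.2 kcal/mol barrier in free energy (harmonic, 1 atm) above the separated molecules at ωB97M-V/def2-TZVP//B3LYP-D3(BJ)/def2-SVP in the gas phase. Grimme's treatment of low modes gives each vibration an entropy between that of a harmonic oscillator and that of a free rotor, nearer the rotor the softer the vibration, while zero-point energy and enthalpy stay harmonic. That treatment yields a 28.6 kcal/mol barrier in free energy (low modes after Grimme, 1 atm) above the separated molecules at ωB97M-V/def2-TZVP//B3LYP-D3(BJ)/def2-SVP in the gas phase. Switching the standard state gives a 26.3 kcal/mol barrier in free energy (harmonic, 1 M) above the separated molecules at ωB97M-V/def2-TZVP//B3LYP-D3(BJ)/def2-SVP in the gas phase. Its low-mode twin is a 26.7 kcal/mol barrier in free energy (low modes after Grimme, 1 M) above the separated molecules at ωB97M-V/def2-TZVP//B3LYP-D3(BJ)/def2-SVP in the gas phase.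

Everything so far starts at the separated molecules. The other zero is the minimum at the reactant end of the path, where the climb comes out as an 18.9 kcal/mol barrier in electronic energy above the complex of the two partners at ωB97M-V/def2-TZVP//B3LYP-D3(BJ)/def2-SVP in the gas phase. The same zero gives a 21.8 kcal/mol barrier in free energy (harmonic, 1 M) above the complex of the two partners at ωB97M-V/def2-TZVP//B3LYP-D3(BJ)/def2-SVP in the gas phase. The low-mode treatment there gives a 20.8 kcal/mol barrier in free energy (low modes after Grimme, 1 M) above the complex of the two partners at ωB97M-V/def2-TZVP//B3LYP-D3(BJ)/def2-SVP in the gas phase. Counted from the complex of the two partners the barrier in electronic energy at B3LYP-D3(BJ)/def2-SVP in the gas phase is 8.5 kcal/mol higher than counted from the separated molecules. The depth of the complex is no sharp number here: in a double-zeta basis close partners borrow each other's basis functions, and that lowers both the complex and the transition state by a few kcal/mol against the separated molecules.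

Where does the step lead? The path shows a -20.8 kcal/mol reaction energy in electronic energy between the minima at the two ends of the path at ωB97M-V/def2-TZVP//B3LYP-D3(BJ)/def2-SVP in the gas phase. The same two ends also show a -12.8 kcal/mol reaction energy in electronic energy between the minima at the two ends of the path at B3LYP-D3(BJ)/def2-SVP in the gas phase. The two sides show a -28.3 kcal/mol reaction energy in electronic energy between the separate, relaxed molecules of the two sides at ωB97M-V/def2-TZVP//B3LYP-D3(BJ)/def2-SVP in the gas phase. The blind forecast of -27.0 kcal/mol for the reaction energy in electronic energy between the separate, relaxed molecules of the two sides at ωB97M-V/def2-TZVP//B3LYP-D3(BJ)/def2-SVP in the gas phase turned out 1.3 kcal/mol too high, which counts as a hit.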